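`COc1cccc([C:2]2=[C:3](C)[CH2:4][S@@:5](=O)[O:9][CH2:8]2)c1>>COc1cccc([C:2]([C:3](C)=[CH2:4])=[CH2:8])c1.O=[S:5]=[O:9]`

`COC(=O)[C:2]1=[C:3](C)[CH2:4][S@@:5](=O)[O:9][CH2:8]1>>COC(=O)[C:2]([C:3](C)=[CH2:4])=[CH2:8].O=[S:5]=[O:9]`

The two reactions drawn here belong to one class: read from left to right, each is a retro-hetero-Diels-Alder loss of sulfur dioxide from a sultine to a diene.

The single change between the two structures stands on C2: the 3-methoxyphenyl member carries a 3-methoxyphenyl group there, the methoxycarbonyl member a methoxycarbonyl group. Everything else in the two reactants is drawn alike. Each is a six-membered ring running through C2, C3, C4, S5, O9 and C8, with a double bond between C2 and C3, a methyl group on C3, methylene groups at C4 and C8, and a further oxygen doubly bonded to S5.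

In both reactions two bonds break, C4-S5 and C8-O9, and the ring opens at these two places. C3-C4 rises to a double bond, C2-C8 rises to a double bond, and C2-C3 drops to a single bond. O9-S5 rises to a double bond. The varied group is attached directly to C2, an atom that keeps all three of its neighbours and has both of its ring carbon-carbon bonds changed. C2 also stands next to C8, which loses its bond to O9. The bonds within the varied group are drawn alike on both sides. The products are sulfur dioxide, made up of S5, O9 and the doubly bonded oxygen, and a diene with C4 and C8 as its methylene ends, the methyl group on C3 and the varied group on C2.

Two barriers that lie 1.0 kcal/mol or less apart count as too close to call; the numbers compared are electronic energies at B3LYP-D3(BJ)/def2-SVP; each structure is the one optimised in the gas phase, with the solvent model added by a single-point calculation; the zero of both barriers is the reactant at its lowest located minimum. For the 3-methoxyphenyl member the barrier in the gas phase is 16.9 kcal/mol, for the methoxycarbonyl member it is 17.4 kcal/mol, a gap of 0.5 kcal/mol: too close to call. The 3-methoxyphenyl member comes to a barrier of 17.5 kcal/mol in a conductor-like polarizable continuum model of acetonitrile, the methoxycarbonyl member to one of 18.6 kcal/mol, a gap of 1.1 kcal/mol with the 3-methoxyphenyl member as the lower. Going from the gas phase to the conductor-like model of acetonitrile, the barrier of the 3-methoxyphenyl member moves by +0.6 kcal/mol, that of the methoxycarbonyl member by +1.2 kcal/mol; with its sign, as the methoxycarbonyl member's barrier less the 3-methoxyphenyl member's, the gap reads +0.5 kcal/mol and then +1.1 kcal/mol: a move of 0.6 kcal/mol. For the 289 pairs counted in this class, which 249 reactions make up, 0.5 kcal/mol is the median size of a barrier's move and 0.4 kcal/mol that of a gap's; eight of ten gaps move by 0.9 kcal/mol or less; 148 of the pairs have a gap that is called in the gas phase: in the conductor-like model of acetonitrile the order is kept in 124 of these, turned round in none and too close to call in 24; this pair is among those counted. As for a further pair of this class, the gap in the conductor-like model of acetonitrile is usually found within 0.9 kcal/mol of the gap in the gas phase; a barrier by itself moves by 0.5 kcal/mol in the median, more than a gap (0.4 kcal/mol) but less than twice as far; none of these numbers says how accurate the continuum model is. This pair's gap moves by 0.6 kcal/mol, within the allowance of 0.9 kcal/mol; too close to call in the gas phase, the pair's order is called in the conductor-like model of acetonitrile: the 3-methoxyphenyl member has the lower barrier.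

How often such an estimate holds was counted on some computed cases of the class; for further cases it may hold less often.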